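Every bond stays in place on both sides of this step: the ring on nitrogen keeps its alkene, the benzene ring keeps its cyano, hydroxyl and trifluoromethyl groups, and the carbonyl still joins the pair. On the board we have `FC(F)(c1c(O)c(C#N)[cH:2][c:7](c1)[C:4](=[O:6])[N:5]1[CH2:1]C=C[CH2:3]1)F`. We read the moving part as C4-N5, the bond from the carbonyl carbon into the ring. What happens here is a turn about the carbon-nitrogen bond in a tertiary amide. We label the two ring methylene carbons on N5 as C1 and C3, and O6 sits on C4. Both geometries and energies were produced by OrbMol v2, a neural network potential. C1 and C3 trade places: C1 is on the side of O6 in the form it leaves, C3 in the form it reaches. C1 and C3 are alike in the drawing, so any gap between the ends comes from the shape of the rest.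

The forecaster saw the drawing, the type of step and a note on the start, and no number. It read C4-N5 as a partial double bond, held by the nitrogen lone pair spilling into the carbonyl, and took the barrier to be mostly the price of losing that overlap. At the transition state it pictured the ring on N5 standing roughly perpendicular to the amide plane, with N5 pyramidalised and the axis stretched toward a single bond. It treated the two ends as a symmetric swap, with the small ring tying back its substituents and leaving only mild contact with the aryl group and its ortho hydrogens. It reasoned that the aryl group competes with nitrogen for the carbonyl and pulls the barrier below that of a simple aliphatic amide, while the cyano and trifluoromethyl groups push it back up a little and the para hydroxyl partly cancels them. It judged that the ring alkene weakens the donation from N5 a little, and that with nothing around the molecule to stabilise the polar ground state the barrier stayed in the middle range. It then committed to a single figure for the barrier and one for the axis at the transition state.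

Now we walk the same atoms through the calculation, starting at the bond that turns. C4-N5 is 1.36 Å in the form it leaves, 1.43 Å at the saddle and 1.36 Å in the form it reaches. For the axis at the saddle point the guess, 1.43 Å, equals what was computed. Next we look at the atoms around N5. The angle sum at N5 goes from 356° in the form it leaves to about 335° at the saddle and to 356° in the form it reaches. At the saddle point C4-O6 comes to 1.21 Å; it is 1.22 Å in the form it leaves and 1.22 Å in the form it reaches, and C4-C7 runs from 1.50 Å in the form it leaves to 1.49 Å in the transition structure and to 1.50 Å in the form it reaches. Then we track the ring carbons against the carbonyl oxygen. At the saddle point the dihedral angle O6-C4-N5-C1 comes to 62°; it is about -5° in the form it leaves and about 160° in the form it reaches. The torsion angle O6-C4-N5-C3 is about -160° in the form it leaves, -62° at the transition state and about 5° in the form it reaches. At the transition state both groups on N5 lean toward O6, one on each face of the carbonyl plane. We step outward to the other end of the carbonyl. The group joined through C7-C4 turns as well: in the form it leaves the twist about C7-C4 (zero when flat) is about 40°, at the saddle point about 0°, in the form it reaches about 40°.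

Last we tally the energy. The zero is the starting form, in gas-phase electronic energy. We read off a climb of 13.6 kcal/mol to the saddle point. The path began from a single initial conformer. The end minus the start is 0.0 kcal/mol, too little to call one the lower. OrbMol v2 imitates ωB97M-V/def2-TZVPD. The guess for the barrier, 14.5 kcal/mol, was 0.9 kcal/mol too high. Only one of the two ways over the top was calculated.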